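The forecaster thought of a straight trade of sigma bonds on seeing `C=[C:4](C)[NH:5]N.C[CH2:1][CH:8]=O>>C=[C:4](C)[CH2:1]C.N[NH:5][CH:8]=O`. Partner A is `C[CH2:1][CH:8]=O`, which bears C1 and C8, and partner B is `C=[C:4](C)[NH:5]N`, which bears C4 and N5. In partner A, C1 is the methylene carbon and C8 is the carbonyl carbon joined to it. In partner B, C4 is the alkene carbon that carries a methyl group and N5, and N5 carries a terminal amino group. C1-C4 forms and C8-N5 forms, while C1-C8 breaks and N5-C4 breaks. The ethyl group of partner A ends up on C4, and N5 ends up on C8.

The forecaster reasoned that a concerted swap through a square of four atoms would be electronically unfavourable. It argued that the orbitals could not overlap in phase around such a ring. The transition state should therefore carry scant stabilisation. The forecaster concluded that the barrier would lie out of thermal reach. It judged that the groups around the reacting atoms would do scant good, since two strong bonds would still have to stretch at once. It pictured a fairly symmetric ring. The transition state should sit central between reactants and products. The forecaster guessed one figure for the barrier and one length each for C1-C4 and C1-C8.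

What kind of path connects the two sides? In the calculation the path runs in one stage, and the saddle point has a single imaginary frequency of 449i cm-1. The motion along that mode can be divided among the reacting bonds. Of the stretching of the four forming and breaking bonds in the imaginary mode, C1-C4 makes up 78%.

How long is the forming carbon-carbon bond at the saddle point? C1-C4 joins the methylene carbon of partner A to the alkene carbon of partner B. The computed structures have C1-C4 at 1.51 Å at the product end of the path and C1-C4 at 2.04 Å at the transition state. The forecast of 2.10 Å for C1-C4 came out 0.06 Å too long, which counts as a hit.

The next question concerns the carbon-carbon bond that breaks. C1-C8 is the bond that holds the ethyl group on the carbonyl carbon. The optimised path has C1-C8 at 1.51 Å at the reactant end of the path and C1-C8 at 2.48 Å at the transition state. The forecast of 1.95 Å for C1-C8 came out 0.53 Å too short.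

What happens at the nitrogen? N5 stands in the other two changing bonds, one on each side of the exchange. Its link to the alkene carbon appears with N5-C4 at 1.39 Å at the reactant end of the path and N5-C4 at 1.52 Å at the transition state. Its link to the carbonyl carbon appears with C8-N5 at 1.52 Å and C8-N5 at 1.36 Å at the product end of the path.

Lengths alone leave open how far each bond has come, and bond orders address that question. Here by bond order is meant the Wiberg bond order in the IAO basis, by charge the IAO charge, at B3LYP-D3(BJ)/def2-SVP. For the two breaking bonds, the bond order of C1-C8 at the transition state, 0.15, is smaller than that of N5-C4, 0.85. For the two forming bonds, the bond order of C1-C4 at the transition state, 0.49, is smaller than that of C8-N5, 0.81. C1-C8 has made 85% of its change in bond order at the transition state, and C8-N5 has made 65% of its change in bond order. C1-C4 has made 48% of its change in bond order, and N5-C4 has made 26% of its change in bond order. The ring is thus less symmetric than the forecaster pictured. The four forming and breaking bonds have made 56% of their change in bond order on average. The blind forecast that the transition state would be central holds: the transition state is central. As for the sequence, along the path C1-C4 lags behind C8-N5.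

Does charge pass between the two molecules on the way up? Partner B has given up 0.15 e of charge at the transition state, and partner A has taken up 0.15 e of charge at the transition state. Two atoms of the ring are worth following here. The nitrogen shows -0.24 e on N5 at the reactant end of the path and -0.01 e on N5 at the transition state. The methylene carbon shows -0.28 e on C1 at the reactant end of the path and -0.41 e on C1 at the transition state.

What does all this reorganisation cost? The level is ωB97M-V/def2-TZVP//B3LYP-D3(BJ)/def2-SVP in the gas phase and the energies are given in electronic energy, unless something else is named; a barrier is counted from the complex of the two partners. The price of reshaping the two molecules comes next, and the electronic distortion energy of partner B at B3LYP-D3(BJ)/def2-SVP in the gas phase, 34.7 kcal/mol, is smaller than that of partner A, 93.3 kcal/mol. Set against that distortion is an electronic interaction energy of -46.7 kcal/mol between the two distorted partners at the transition state at B3LYP-D3(BJ)/def2-SVP in the gas phase. Across the whole step the calculation has a reaction energy of -11.7 kcal/mol in electronic energy between the minima at the two ends of the path at ωB97M-V/def2-TZVP//B3LYP-D3(BJ)/def2-SVP in the gas phase.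

How high is the top of the path? With the saddle point and the minima on both sides kept as optimised at B3LYP-D3(BJ)/def2-SVP, the barrier in electronic energy above the complex of the two partners in the gas phase comes to 87.9 kcal/mol at B3LYP-D3(BJ)/def2-SVP, 89.0 kcal/mol at M06-2X/def2-TZVP and 89.5 kcal/mol at ωB97M-V/def2-TZVP. The blind forecast of 72.0 kcal/mol for the barrier in electronic energy above the complex of the two partners at ωB97M-V/def2-TZVP//B3LYP-D3(BJ)/def2-SVP in the gas phase came out 17.5 kcal/mol too low.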